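`O=[N+:2]([O-])[CH2:1][CH:9](O)[OH:7]>>O=[N+:2]([O-])[C@@H:9](O)[CH2:1][OH:7]`

As drawn, the starting molecule is a nitro group on a methylene carbon, joined to a carbon that bears two hydroxyl groups. In the product the nitro group and one hydroxyl group have changed places on the two neighbouring carbons. C9-N2 and C1-O7 form; C9-O7 and C1-N2 break. Which bond has come furthest at the transition state: the one between the nitro nitrogen and the methylene carbon, or another of the four?

The Wiberg bond orders (IAO basis, at B3LYP-D3(BJ)/def2-SVP) of the bonds that change, each at the reactant end of the path, at the transition state and at the product end: C9-N2 0.00, 0.08, 0.81; C1-O7 0.03, 0.50, 1.00; C9-O7 0.96, 0.37, 0.04; C1-N2 0.89, 0.22, 0.00.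

C1-N2 is the bond that holds the nitro group to the methylene carbon, and C9-N2 joins the same nitrogen to the neighbouring carbon. In the calculation, at the transition state C1-N2, which breaks, has gone through 75% of its change in bond order, the most among the bonds that form or break, and C9-N2, which forms, through 9%, the least.

C1-O7 makes up 39% of the stretching of the four forming and breaking bonds in the transition state's imaginary mode (761i cm-1): the largest share.

In e, and once more in the order reactant end of the path, transition state, product end, the labelled atoms bear these IAO charges, at B3LYP-D3(BJ)/def2-SVP: N2 0.56, 0.30, 0.53; C9 0.29, 0.27, 0.15; O7 -0.54, -0.58, -0.51; C1 -0.20, -0.09, -0.04.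

N2 is the nitrogen of the nitro group, with two oxygen atoms of its own beside it. The computed charges show that N2 is more negative at the transition state than at either end of the path: by 0.26 e than at the reactant end, by 0.23 e than at the product end.

C1 is the methylene carbon, bonded to the nitro nitrogen in the reactant and to the hydroxyl oxygen O7 in the product. Among the four reacting atoms, which form a ring at the transition state, on the way to the transition state C1 has become more positive by 0.11 e: the largest such shift among the labelled atoms.

Added up over the changing bonds that end at one atom, the Wiberg orders at the reactant end of the path, at the transition state and at the product end come to: N2 (C9-N2 and C1-N2): 0.89, 0.30, 0.81, lowest at the transition state; C1 (C1-O7 and C1-N2): 0.92, 0.72, 1.00, lowest at the transition state.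

Lowest at the transition state, by 0.10 or more against both ends, in 95, neither lowest nor highest by that much in 5, highest in 0: that is how the sum of the orders of an atom's changing bonds stands in every 100 labelled atoms, in the steps computed for this set as this one was, that have two or more such bonds and are more negative at the transition state than at either end of the path; N2 is among the 95 with the lowest sum at the transition state.

For the exchange of the nitro group and the hydroxyl group between the two carbons, the calculation gives a barrier in electronic energy above the minimum at the reactant end of the path at ωB97M-V/def2-TZVP//B3LYP-D3(BJ)/def2-SVP in the gas phase that comes to 80.7 kcal/mol.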